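The bond that has to be made in `C[N+:8]([C-:1](c1ccncc1)[CH:5]=[CH2:9])=[CH2:7]>>C[N:8]1[C:1](c2ccncc2)=[CH:5][CH2:9][CH2:7]1` is C7-C9, and N8-C7 and C5-C9 are the double bonds that have to become single.

The step drawn here, read from left to right, is a 1,5-electrocyclisation of a C-vinyl azomethine ylide.

The reactant is an open chain around N8 and C1, apart from its pyridine ring, and it carries two formal charges: the plus charge stands on N8 and the minus charge on C1, the atom bonded to it. N8 bears a methyl group and a double bond to C7, a methylene end. C1 bears the pyridine ring, joined through the carbon opposite the ring nitrogen, and the vinyl group C5-C9, whose end C9 is a second methylene end.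

The product has no formal charges and holds a five-membered ring of one nitrogen and four carbons. That ring runs from N8 to C1, C5, C9 and C7, and back to N8, and the new bond C7-C9 closes it. C1-C5 rises to a double bond, the one double bond of the new ring. C1 is a ring carbon bearing the pyridine ring, C5 bears one hydrogen, and C7 and C9 are both methylene groups of the ring.

All energies are electronic energies in the gas phase; the geometries come from B3LYP-D3(BJ)/def2-SVP and stay the same at both levels; each reaction energy is taken between the reactant and the product, each at its lowest located minimum. The reaction energy of this step is -37.7 kcal/mol at B3LYP-D3(BJ)/def2-SVP, -35.4 kcal/mol at B3LYP-D3(BJ)/def2-TZVP: a shift of +2.3 kcal/mol. In this class, with 124 steps counted, the shift has a median of +2.9 kcal/mol, eight of ten from +2.3 kcal/mol to +3.9 kcal/mol; this step is among those counted and lies at the lower end of that span. On a further step of the class, add 2.9 kcal/mol to the value at B3LYP-D3(BJ)/def2-SVP, and the result estimates that step's reaction energy at B3LYP-D3(BJ)/def2-TZVP, usually to within 1.0 kcal/mol, that span's farthest reach from its median; the margin is on the shift between the two levels alone, not on how accurate either level is. Applied to this step, the rule turns -37.7 kcal/mol into -34.8 kcal/mol (plus 2.9 kcal/mol); at B3LYP-D3(BJ)/def2-TZVP the calculation gives -35.4 kcal/mol, 0.6 kcal/mol away, inside the margin.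

How often such an estimate holds was counted on some computed cases of the class; for further cases it may hold less often.

This step's reaction energy is better taken from ωB97M-V/def2-TZVP, which on the same geometries gives -45.8 kcal/mol.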